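Question: follow the step `C/[N+:6]([CH2-:4])=[CH:7]\[C:8](C)=O.Cl[C:3]#[CH:1]>>C[N:6]1[CH2:4][C:3](Cl)=[CH:1][C@@H:7]1[C:8](C)=O` from the reactant end of its path to the product end, and state where its transition state lies and how high it stands.

As drawn, from left to right, this step is a 1,3-dipolar cycloaddition of an azomethine ylide to an alkyne.

Answer: the reactant end holds two partners. One is `[CH2-:4]/[N+:6](C)=[CH:7]/[C:8](C)=O`. In it N6 carries the positive formal charge and three groups: a methyl group, C4 and C7. C4 is a methylene carbon with the negative formal charge, joined to N6 by a single bond as drawn. C7 is joined to N6 by a double bond; it carries one hydrogen and C8, the carbon of a carbonyl group that also bears a methyl group. The other partner is `[CH:1]#[C:3]Cl`, in which C3 carries chlorine, C1 carries hydrogen, and a triple bond joins the two carbons.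

Comparing the two sides as drawn, two bonds form: C7-C1 and C4-C3. C1-C3 is triple on the left and double on the right. The product as drawn holds a five-membered ring. Its members, in sequence, are N6, C4, C3, C1 and C7. The formal charges are gone, N6 has only single bonds, and C8 stays outside the ring on C7.

The path runs in one stage. Unless something else is named, barriers are counted from the complex of the two partners and given in electronic energy, in the gas phase, at B3LYP-D3(BJ)/def2-SVP. By bond order is meant the Wiberg bond order in the IAO basis, by charge the IAO charge.

The atoms to look at are C7 and C1 on one side of the forming ring, and C4 and C3 on the other. Where does the transition state lie? The transition state comes at 27% of the stretch of the path in which the bonds change.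

How far apart are these atoms around that place, and what is the energy there? At 26% of the stretch of the path in which the bonds change, the electronic energy at B3LYP-D3(BJ)/def2-SVP in the gas phase is 9.3 kcal/mol above the complex of the two partners, with C7-C1 at 2.58 Å (bond order 0.17), C4-C3 at 2.36 Å (0.23).

How high is the barrier? The calculation gives a 9.3 kcal/mol barrier at B3LYP-D3(BJ)/def2-SVP in the gas phase, in electronic energy, above the complex of the two partners, and beside it stands a 10.1 kcal/mol barrier at ωB97M-V/def2-TZVP//B3LYP-D3(BJ)/def2-SVP in the gas phase, in electronic energy, above the complex of the two partners.

How far have the bond changes come at the transition state? Judged by how far the bond changes have come at the transition state, 21% on average (under 40% early, over 60% late), the transition state is early; the per cent of the stretch says where it lies on the way, which is another measure. Its shape is s-cis: the oxygen of the carbonyl group on C7 stands on the same side of its bond to C7 as the double bond C7-N6.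

Then the atoms to watch are again C7 with C1, and C4 with C3. At 75% of the stretch of the path in which the bonds change, the electronic energy at B3LYP-D3(BJ)/def2-SVP in the gas phase is 26.9 kcal/mol below the complex of the two partners, with C7-C1 at 2.11 Å (bond order 0.65), C4-C3 at 1.60 Å (0.93). The point at 75% of that stretch is not the path's end: its energy stands 34.7 kcal/mol above the minimum at the product end of the path. The step has a -61.6 kcal/mol reaction energy at B3LYP-D3(BJ)/def2-SVP in the gas phase, in electronic energy, between the minima at the two ends of the path.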